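`C/[N:6]=[CH:9]/[O:5][c:7]1ccc(-c2cccc(F)c2)cn1`

Let us start with what sits on the reacting atoms. C7 is a carbon of the pyridine ring, right next to the ring nitrogen, and it carries O5. O5 is bonded to C9, which bears one hydrogen and a double bond to N6, and N6 carries a methyl group. Further round the pyridine ring hangs a phenyl ring with one fluorine on it, away from all the atoms that react.

On the board the step looks like this: `C/[N:6]=[CH:9]/[O:5][c:7]1ccc(-c2cccc(F)c2)cn1>>C[N:6]([CH:9]=[O:5])[c:7]1ccc(-c2cccc(F)c2)cn1`.

The step drawn here, read from left to right, is a Chapman rearrangement.

Reading the two sides, C7-N6 forms and C7-O5 breaks. O5-C9 rises to a double bond and C9-N6 drops to a single bond, and the methyl group stays on N6. We have one set of structures for this: the saddle point and the minima on both sides are optimised at B3LYP-D3(BJ)/def2-SVP, and each other level is a single point on those geometries. How high is the barrier at the geometry's own level, what does each other level give, and how far apart do the numbers lie?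

Energies are given in electronic energy at B3LYP-D3(BJ)/def2-SVP in the gas phase and a barrier is counted from the reactant at its lowest located minimum, unless something else is named. On that footing the step has a 39.5 kcal/mol barrier above the reactant at its lowest located minimum, in electronic energy at B3LYP-D3(BJ)/def2-SVP in the gas phase.

Keeping these geometries, we now change the basis set and find a 39.8 kcal/mol barrier above the reactant at its lowest located minimum, in electronic energy at B3LYP-D3(BJ)/6-31G(d)//B3LYP-D3(BJ)/def2-SVP in the gas phase. The next single point gives a 38.0 kcal/mol barrier above the reactant at its lowest located minimum, in electronic energy at PBE0-D3(BJ)/def2-SVP//B3LYP-D3(BJ)/def2-SVP in the gas phase. After that we write down a 40.1 kcal/mol barrier above the reactant at its lowest located minimum, in electronic energy at ωB97X-D/def2-SVP//B3LYP-D3(BJ)/def2-SVP in the gas phase. The last entry on our board is a 39.2 kcal/mol barrier above the reactant at its lowest located minimum, in electronic energy at ωB97M-V/def2-TZVP//B3LYP-D3(BJ)/def2-SVP in the gas phase.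

Now the energy of the product against the reactant. The geometry's own level has a -24.1 kcal/mol reaction energy between the reactant and the product, each at its lowest located minimum, in electronic energy at B3LYP-D3(BJ)/def2-SVP in the gas phase. The same single points give a -22.3 kcal/mol reaction energy between the reactant and the product, each at its lowest located minimum, in electronic energy at B3LYP-D3(BJ)/6-31G(d)//B3LYP-D3(BJ)/def2-SVP in the gas phase. Next to it we note a -25.3 kcal/mol reaction energy between the reactant and the product, each at its lowest located minimum, in electronic energy at PBE0-D3(BJ)/def2-SVP//B3LYP-D3(BJ)/def2-SVP in the gas phase. The third entry is a -25.3 kcal/mol reaction energy between the reactant and the product, each at its lowest located minimum, in electronic energy at ωB97X-D/def2-SVP//B3LYP-D3(BJ)/def2-SVP in the gas phase. The column closes with a -22.0 kcal/mol reaction energy between the reactant and the product, each at its lowest located minimum, in electronic energy at ωB97M-V/def2-TZVP//B3LYP-D3(BJ)/def2-SVP in the gas phase.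

Back to the barrier, and how far each level lies from the geometry's own. We begin with the basis set: from B3LYP-D3(BJ)/def2-SVP to B3LYP-D3(BJ)/6-31G(d)//B3LYP-D3(BJ)/def2-SVP the barrier, counted from the reactant at its lowest located minimum, moves by 0.3 kcal/mol: the two values count as about the same; both barriers are in electronic energy in the gas phase. Next on the board, from B3LYP-D3(BJ)/def2-SVP to PBE0-D3(BJ)/def2-SVP//B3LYP-D3(BJ)/def2-SVP the barrier, counted from the reactant at its lowest located minimum, falls by 1.5 kcal/mol; both barriers are in electronic energy in the gas phase. In the third line, from B3LYP-D3(BJ)/def2-SVP to ωB97X-D/def2-SVP//B3LYP-D3(BJ)/def2-SVP the barrier, counted from the reactant at its lowest located minimum, moves by 0.6 kcal/mol: the two values count as about the same; both barriers are in electronic energy in the gas phase. And in the final line, from B3LYP-D3(BJ)/def2-SVP to ωB97M-V/def2-TZVP//B3LYP-D3(BJ)/def2-SVP the barrier, counted from the reactant at its lowest located minimum, moves by 0.3 kcal/mol: the two values count as about the same; both barriers are in electronic energy in the gas phase.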